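How high is the barrier when one pyridone carries out this exchange of hydrogens? Here is the reaction as drawn: `C1([C@]([O-:8])(OC)[NH+:2]2CCCC2)=C(NC(OC)=O)CN2N1C([C@@H](NC(=O)/C(=N\OC)c1csc(N)n1)C2)=O.[O:6]=[c:7]1cccc[nH:10]1>>n1c(N)scc1/C(=N/OC)C(=O)N[C@H]1CN2N(C([C@]([OH:8])(OC)[N:2]3CCCC3)=C(NC(OC)=O)C2)C1=O.c1c[c:7]([OH:6])[n:10]cc1`.

Read the labels on the left. In the substrate, one tetrahedral carbon carries a methoxy group, the negatively charged O8 and the positively charged N2, and N2 holds H2. That carbon is also joined to a ring carbon of a carbon-carbon double bond. The amine on that carbon is a saturated five-membered ring. The pyridone is a six-membered ring. In it, N10 holds H10, and C7, bonded to N10, carries O6 through a double bond.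

What has to change? O8-H10 forms. H2-O6 forms. N2-H2 breaks. N10-H10 breaks. In the product, the former H10 sits on O8 and the former H2 sits on O6, so the pyridone has given up one hydrogen and taken up another. The drawing shows a proton relay through 2-pyridone which converts a zwitterionic tetrahedral adduct into the neutral form.

Two questions open here. How long are these four bonds at the saddle point, and how much bond order does each keep there?

Begin with the two bonds to nitrogen: the computation gives N2-H2 of length 1.05 Å at the path's reactant end and N10-H10 at 1.04 Å at the path's start. How far are they stretched at the transition state? N10-H10 at the saddle, 1.20 Å, is shorter than N2-H2, 1.38 Å. The product holds its two new bonds with an O8-H10 separation of 1.00 Å at the product end of the path and H2-O6 at 1.00 Å at the product end. And how close are the two hydrogens to oxygen at the transition state? H2-O6 at the saddle point, 1.15 Å, is shorter than O8-H10, 1.28 Å.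

Next, GFN2-xTB gave the bond orders, of Wiberg's kind. What does each bond carry at the transition state? For the two bonds to oxygen, the structure shows a bond order of 0.34 for O8-H10 in the transition state and a bond order of 0.53 for H2-O6. For the two bonds to nitrogen, it shows a bond order of 0.33 for N2-H2 and a bond order of 0.52 for N10-H10. The carbon-oxygen bond of the pyridone comes out with a bond order of 1.26 for O6-C7.

Now the question we began with. Both energies and geometries are those of a neural network potential, OrbMol v2. Now, energies are gas-phase free energy (Grimme's treatment of low modes, 298 K, 1 atm), counted from the minimum on the reactant side, except where stated; at the reactant end the molecules form a single complex. How high is it? The calculation returns a barrier of 3.0 kcal/mol. Where does the step come out? The computed step has a reaction energy of -0.1 kcal/mol between the path's two minima, where the products lie together as one complex. The path was followed from one starting conformer. The potential aims to copy ωB97M-V/def2-TZVPD. To agree with DFT on like steps, the energy of the saddle point was lowered by three tenths of a kcal/mol.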